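Which bonds have to be made and broken in `CC(=O)[C:2]#[N+:1][O-:6].CO[C:3](C)=[CH2:5]>>CO[C@@:3]1(C)[C:2](C(C)=O)=[N:1][O:6][CH2:5]1`? Two bonds form, C2-C3 and O6-C5. No bond breaks outright: C2-N1 drops to a double bond, and C3-C5 drops to a single bond.

What does each partner bring to this? One partner carries three reacting atoms in a row: C2, N1 and O6. C2 is triply bonded to N1 and bears an acetyl group. N1 has a formal positive charge, and O6, singly bonded to N1, has a formal negative charge. The other partner brings two reacting atoms, C3 and C5, joined by a double bond. C5 is a bare methylene end, while C3 holds a methoxy group and a methyl group.

Which end of the one partner meets which end of the other? The drawn product settles this: C2 is bonded to C3, the carbon with the methoxy group, and O6 is bonded to the methylene carbon C5.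

What kind of structure results? The product has a ring of five atoms, running C2, N1, O6, C5, C3 and closing at C2. The acetyl group stays on C2, outside the ring. C3 now has four neighbours: C2, C5, the methoxy oxygen and the methyl carbon, and it is the stereocentre of the product as drawn. The formal charges on N1 and O6 are gone.

What lies between the two sides? At the transition state the reacting atoms form a ring of five atoms: C2, N1, O6, C5 and C3.

How high is the barrier of this step?

No structure was relaxed in a solvent: each number there rests on single points at the gas-phase geometries and is set against the gas phase; energies are electronic, at B3LYP-D3(BJ)/def2-SVP, the barrier counted from the complex of the two partners; 0.5 kcal/mol or less counts as about the same. The calculation finds a barrier of 20.7 kcal/mol in the gas phase.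

With the conductor-like model, acetonitrile lowers the barrier by 0.4 kcal/mol; toluene lowers it by 0.2 kcal/mol: both count as about the same as in the gas phase. With SMD, acetonitrile lowers the barrier by 0.1 kcal/mol; toluene raises it by 0.1 kcal/mol: both count as about the same as in the gas phase. For each solvent the two continuum models, the conductor-like one and SMD, give barriers within 0.5 kcal/mol of each other.

By charge is meant the IAO charge. The labelled atoms are C2, N1 and O6 of the one partner and C3 and C5 of the other, as drawn; at them C2-C3 and O6-C5 form, C2-N1 drops to a double bond and C3-C5 drops to a single bond. Signs aside, the labelled atoms bear 0.30 e less charge at the transition state than at the reactant end of the path. Take 100 steps computed alike whose labelled atoms bear over 0.10 e less charge, signs aside, at the transition state: acetonitrile in the conductor-like model lowers the barrier in 31 of them, leaves it about the same in 36 and raises it in 33; this step is among the 36 with about the same barrier; in SMD acetonitrile leaves this step's barrier about the same.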